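I start with the drawing. The diene is `CC/[CH:1]=[CH:5]/[CH:8]=[CH2:3]`. An ethyl group sits on C1. C1 is double-bonded to C5, C5 is singly bonded to C8, and C8 is double-bonded to C3. C3 is a bare methylene end. The partner is `O=C[C:6](Cl)=[CH2:4]`. Its C6 carries a chlorine and a formyl group, and C6 is double-bonded to C4. C4 is a bare methylene end too. So each molecule brings one substituted reacting end and one unsubstituted end.

That gives me a fork. The ends can pair in two ways. One way is `CC/[CH:1]=[CH:5]/[CH:8]=[CH2:3].O=C[C:6](Cl)=[CH2:4]>>CC[C@H:1]1[CH:5]=[CH:8][CH2:3][CH2:4][C@@:6]1(Cl)C=O`. Here C3-C4 forms and C1-C6 forms, joining the two substituted ends. This connectivity goes by the name ortho. The other way is `CC/[CH:1]=[CH:5]/[CH:8]=[CH2:3].O=C[C:6](Cl)=[CH2:4]>>CC[C@H:1]1[CH:5]=[CH:8][CH2:3][C@@:6](Cl)(C=O)[CH2:4]1`. Here C3-C6 forms and C1-C4 forms. This connectivity goes by the name meta. In both, C8-C5 rises to a double bond. C3-C8 and C5-C1 drop to single bonds. C4-C6 drops to a single bond as well.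

The bonds alone do not finish the count. Each connectivity has an endo and an exo path, named by the formyl group as the reference. Endo ortho leads to `CC[C@H:1]1[CH:5]=[CH:8][CH2:3][CH2:4][C@@:6]1(Cl)C=O`. Endo meta leads to `CC[C@H:1]1[CH:5]=[CH:8][CH2:3][C@@:6](Cl)(C=O)[CH2:4]1`. Exo meta leads to `CC[C@H:1]1[CH:5]=[CH:8][CH2:3][C@:6](Cl)(C=O)[CH2:4]1`. Exo ortho leads to `CC[C@@H:1]1[CH:5]=[CH:8][CH2:3][CH2:4][C@@:6]1(Cl)C=O`. I count a six-membered ring in every one of these products, with its double bond between C5 and C8.

The forecaster reasoned that electronic matching with the electron-poor partner would favour the ortho arrangement. It argued that both meta paths would sit higher because C3-C6 and C1-C4 would be poorly matched pairs. The forecaster judged that the formyl group on an endo path would overlap with the developing system at C5 and C8. It reasoned that each endo path would therefore lie below its exo partner.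

Unless something else is named, barriers are counted from the separated molecules and given in electronic energy, in the gas phase, at ωB97M-V/def2-TZVP//B3LYP-D3(BJ)/def2-SVP. Now the four paths side by side: the blind forecast that the barriers would rise in the order the endo ortho path, the exo ortho path, the endo meta path and the exo meta path holds as far as the calculation tells them apart: in rising order of the barrier in electronic energy above the separated molecules at ωB97M-V/def2-TZVP//B3LYP-D3(BJ)/def2-SVP in the gas phase: the endo ortho path, 13.6 kcal/mol; the exo ortho path, 15.3 kcal/mol, and the endo meta path, 15.4 kcal/mol, and the exo meta path, 16.1 kcal/mol, about the same.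

I look inside the ortho pair. There, the endo ortho path is favoured over the exo ortho path, of the paths computed, and the barrier in electronic energy above the separated molecules at ωB97M-V/def2-TZVP//B3LYP-D3(BJ)/def2-SVP in the gas phase of the endo ortho path lies 1.7 kcal/mol below that of the exo ortho path. Now I stay with endo and change the connectivity: the barrier in electronic energy above the separated molecules at ωB97M-V/def2-TZVP//B3LYP-D3(BJ)/def2-SVP in the gas phase of the endo meta path lies 1.8 kcal/mol above that of the endo ortho path. The whole series covers a range of 2.5 kcal/mol between the lowest and the highest value of the barrier in electronic energy above the separated molecules at ωB97M-V/def2-TZVP//B3LYP-D3(BJ)/def2-SVP in the gas phase in the series.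

I turn to the product side, path by path. I write down a reaction energy on the endo ortho path of -46.3 kcal/mol in electronic energy between the separate, relaxed molecules of the two sides at ωB97M-V/def2-TZVP//B3LYP-D3(BJ)/def2-SVP in the gas phase. Next to it I put a reaction energy on the endo meta path of -47.3 kcal/mol in electronic energy between the separate, relaxed molecules of the two sides at ωB97M-V/def2-TZVP//B3LYP-D3(BJ)/def2-SVP in the gas phase. Then comes a reaction energy on the exo meta path of -47.4 kcal/mol in electronic energy between the separate, relaxed molecules of the two sides at ωB97M-V/def2-TZVP//B3LYP-D3(BJ)/def2-SVP in the gas phase. I finish this set with a reaction energy on the exo ortho path of -47.1 kcal/mol in electronic energy between the separate, relaxed molecules of the two sides at ωB97M-V/def2-TZVP//B3LYP-D3(BJ)/def2-SVP in the gas phase.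

Now I go inside the transition states. Charges are IAO charges and bond orders are Wiberg bond orders in the IAO basis, at B3LYP-D3(BJ)/def2-SVP. The transition state is early in all four paths. How far have the forming bonds come? The two forming bonds have made 32% of their change in bond order on average at the transition state of the endo ortho path, and the two forming bonds have made 34% of their change in bond order on average at the transition state of the endo meta path. For the exo pair, the two forming bonds have made 35% of their change in bond order on average at the transition state of the exo meta path, and the two forming bonds have made 32% of their change in bond order on average at the transition state of the exo ortho path.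

Which of the two forming bonds has moved on? I check the ortho connectivity: at the transition state of the endo ortho path, C3-C4 is further along than C1-C6, and at the transition state of the exo ortho path, C1-C6 is less advanced than C3-C4. I check the meta connectivity too: C1-C4 is further along than C3-C6 at the transition state of the endo meta path, and at the transition state of the exo meta path, C1-C4 is further along than C3-C6. Now the two forming bonds measured against each other: in rising order of the synchronicity at the transition state: the endo ortho path, 0.50, and the exo ortho path, 0.51, about the same; the endo meta path, 0.63, and the exo meta path, 0.64, about the same.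

I want the charges on the two carbons of the partner. The endo ortho path has a charge of -0.24 e on C4 at the transition state of the endo ortho path and a charge of -0.09 e on C6. The exo ortho path has a charge of -0.24 e on C4 at the transition state of the exo ortho path and a charge of -0.09 e on C6. The endo meta path has a charge of -0.25 e on C4 at the transition state of the endo meta path and a charge of -0.07 e on C6. The exo meta path has a charge of -0.25 e on C4 at the transition state of the exo meta path and a charge of -0.06 e on C6.

One more set of barriers remains for me to read. I start with a barrier of 5.8 kcal/mol in electronic energy above the separated molecules at B3LYP-D3(BJ)/def2-SVP in the gas phase on the endo ortho path. Beside it stands a barrier of 8.6 kcal/mol in electronic energy above the separated molecules at B3LYP-D3(BJ)/def2-SVP in the gas phase on the endo meta path. Then comes a barrier of 9.4 kcal/mol in electronic energy above the separated molecules at B3LYP-D3(BJ)/def2-SVP in the gas phase on the exo meta path. I close with a barrier of 7.1 kcal/mol in electronic energy above the separated molecules at B3LYP-D3(BJ)/def2-SVP in the gas phase on the exo ortho path.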